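The question is how the bonds change as this open-chain species closes to a ring, and how high the barrier on the way is.

At the reactant end of the path stands `CO[C:4](=[O:2])[N-:9][N+:3]#[C:6]CC(C)C`. Read along the chain from the methoxy group. C4 carries that group, is double-bonded to O2 and is single-bonded to N9. N9 bears the formal negative charge and is joined to N3, which bears the formal positive charge. N3 is triple-bonded to C6, and C6 carries the branched alkyl chain. O2 and C6 are the two ends of the open row O2, C4, N9, N3, C6, and they share no bond here.

The product end is `CO[c:4]1[o:2][c:6](CC(C)C)[n:3][n:9]1`. Its ring has five members, and it bears no formal charge. The methoxy group stays on C4 and the alkyl chain stays on C6. The new bond is C6-O2. As drawn, C4-O2 drops to a single bond, N9-C4 rises to a double bond, and C6-N3 drops to a double bond.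

The step drawn here, read from left to right, is a ring closure of an N-acyl nitrile imine to a 1,3,4-oxadiazole. The ring closes through the carbonyl oxygen of the alkoxycarbonyl group on nitrogen, not through that group's alkoxy oxygen.

As to the energies, the setting, unless another is named: electronic energy, B3LYP-D3(BJ)/def2-SVP, the gas phase, with a barrier measured from the minimum at the reactant end of the path. As to the bonds, bond orders are Wiberg bond orders in the IAO basis. The path has a single stage.

The bond to watch is C6-O2. In the calculation, at 2% of the stretch of the path in which the bonds change, the electronic energy at B3LYP-D3(BJ)/def2-SVP in the gas phase is 8.7 kcal/mol above the minimum at the reactant end of the path, with C6-O2 at 2.53 Å (bond order 0.09).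

Where does the transition state lie? 31% of the stretch of the path in which the bonds change lies before the transition state.

How high does that transition state stand? The computed climb is a 10.4 kcal/mol barrier at B3LYP-D3(BJ)/def2-SVP in the gas phase, in electronic energy, above the minimum at the reactant end of the path. Beside it stands a 7.9 kcal/mol barrier at ωB97M-V/def2-TZVP//B3LYP-D3(BJ)/def2-SVP in the gas phase, in electronic energy, above the minimum at the reactant end of the path.

How far has the bond change come at the transition state? Judged by how far the bond change has come at the transition state, 19% (under 40% early, over 60% late), the transition state is early; the per cent of the stretch says where it lies on the way, which is another measure.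

Where on the stretch does the change in C6-O2 reach its midpoint? C6-O2 has made half of its change by 61% of the stretch of the path in which the bonds change.

Then, for C6-O2, at 98% of the stretch of the path in which the bonds change, the electronic energy at B3LYP-D3(BJ)/def2-SVP in the gas phase is 14.7 kcal/mol below the minimum at the reactant end of the path, with C6-O2 at 1.47 Å (bond order 0.96).

From the point at 98% of that stretch the energy has 6.5 kcal/mol yet to fall to the minimum at the product end of the path. For the whole step the calculation gives a reaction energy of -21.2 kcal/mol at B3LYP-D3(BJ)/def2-SVP in the gas phase, in electronic energy, between the minima at the two ends of the path. On the same geometries the more reliable ωB97M-V/def2-TZVP gives this step a reaction energy of -29.9 kcal/mol.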